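Let us start with what the forecaster could see: the two structures, the bonds that change, the level and the medium. It could see no number of the calculation. We put the same reaction on the board: `C[CH:3]=[N+:2]=[N-:1].CC(=O)[C:5](C)=[CH2:7]>>CC(=O)[C@@:5]1(C)[N:1]=[N:2][C@@H:3](C)[CH2:7]1`.

The step drawn here, read from left to right, is a 1,3-dipolar cycloaddition of a diazo compound to an alkene. Partner A is `C[CH:3]=[N+:2]=[N-:1]`, which bears N1, N2 and C3, and partner B is `[CH2:7]=[C:5](C)C(C)=O`, which bears C5 and C7.

Let us read the drawing before anything else. N1, N2 and C3 make up the chain of partner A, and C3 bears a methyl group and a hydrogen. In partner B, C7 is the methylene end of the double bond, and C5 bears a methyl group and the acetyl group. Two bonds form, C3-C7 and N1-C5, and a five-membered ring closes. C3-N2 drops to a single bond, and C7-C5 drops to a single bond.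

Now we follow the forecaster through these structures. The forecaster reasoned that the methyl group should make C3 a good nucleophilic end of the dipole. It reasoned that the acetyl group should make C7 the electrophilic end of the alkene. The forecaster expected C3-C7 to be the tighter of the two contacts at the saddle point. It expected N1 to meet resistance at C5 because that carbon would become quaternary; N1-C5 should stay long. The forecaster reasoned that both bonds would stand far from their final values and that the transition state would be early. It reasoned that the extra methyl group at C5 would push the barrier above that of the simplest cases.

Now to the calculation. It locates a saddle point with a single imaginary frequency of 407i cm-1, and the path has a single stage. At that saddle point the reacting atoms form a ring of five atoms, and the carbonyl group on C5 stands s-cis, its oxygen on the same side of its bond to C5 as the double bond C7-C5.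

How tight is each contact? The optimised structure has C3-C7 at 2.17 Å at the transition state, against C3-C7 at 1.54 Å at the product end of the path. The blind forecast of 2.25 Å for C3-C7 at the transition state proved 0.08 Å too long, which counts as a hit.

On the nitrogen side of the ring we find N1-C5 at 2.49 Å, against N1-C5 at 1.52 Å at the product end of the path. The blind forecast of 2.70 Å for N1-C5 at the transition state proved 0.21 Å too long.

To follow the bonds themselves we need a convention: bond orders are Wiberg bond orders in the IAO basis and charges are IAO charges, at B3LYP-D3(BJ)/def2-SVP. The saddle point carries a C3-C7 bond order of 0.38 at the transition state and an N1-C5 bond order of 0.18. Inside the partners, the old bonds show a C3-N2 bond order of 1.27, a C7-C5 bond order of 1.52 and an N2-N1 bond order of 2.32. The motion through the saddle point has its own split: C3-C7 makes up 74% of the stretching of the two forming bonds in the imaginary mode, and N1-C5 makes up 26% of the stretching of the two forming bonds in the imaginary mode. Turning to progress, C3-C7 stands at 37% of its change in bond order at the transition state, and N1-C5 stands at 19% of its change in bond order. The two forming bonds have made 28% of their change in bond order on average. The blind forecast that the transition state would be early holds: this is an early transition state.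

Now we turn to energies. What follows is electronic energy at ωB97M-V/def2-TZVP on geometries from B3LYP-D3(BJ)/def2-SVP in the gas phase, with each barrier counted from the separated molecules, wherever nothing else is named. We begin with the cost of reshaping the two partners. The electronic distortion energy of partner A at B3LYP-D3(BJ)/def2-SVP in the gas phase, 13.7 kcal/mol, is larger than that of partner B, 8.1 kcal/mol. Against that stands an electronic interaction energy of -18.5 kcal/mol between the two distorted partners at the transition state at B3LYP-D3(BJ)/def2-SVP in the gas phase. Over the whole step we have a -40.4 kcal/mol reaction energy at ωB97M-V/def2-TZVP//B3LYP-D3(BJ)/def2-SVP in the gas phase, in electronic energy, between the separate, relaxed molecules of the two sides.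

What does a continuum do to the barrier? At B3LYP-D3(BJ)/def2-SVP, in electronic energy, the SMD (solvation model based on density) continuum model of acetonitrile in place of the gas phase moves the barrier, counted from the separated molecules, by 0.4 kcal/mol: the two values count as about the same.

Now the height of the pass. Level after level on the same structures (the saddle point and the minima on both sides, from B3LYP-D3(BJ)/def2-SVP), the barrier in electronic energy above the separated molecules in the gas phase reads 3.4 kcal/mol at B3LYP-D3(BJ)/def2-SVP, 10.5 kcal/mol at B3LYP/6-31G(d), 4.9 kcal/mol at PBE0-D3(BJ)/def2-TZVP, 9.3 kcal/mol at ωB97X-D/def2-TZVP and 7.6 kcal/mol at ωB97M-V/def2-TZVP. The blind forecast of 12.5 kcal/mol for the barrier in electronic energy above the separated molecules at ωB97M-V/def2-TZVP//B3LYP-D3(BJ)/def2-SVP in the gas phase proved 4.9 kcal/mol too high.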